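`CO[Si](OC)(OC)/[C:4](=[CH:8]/[CH:6]=[CH2:9])[CH:7]=[CH2:1]>>CO[Si](OC)(OC)[C:4]1=[CH:7][CH2:1][CH2:9][CH:6]=[CH:8]1`

`N#Cc1cccc(/[C:4](=[CH:8]/[CH:6]=[CH2:9])[CH:7]=[CH2:1])c1>>N#Cc1cccc([C:4]2=[CH:7][CH2:1][CH2:9][CH:6]=[CH:8]2)c1`

The two reactions shown share their class: either one, taken from left to right as drawn, is a 6 pi electrocyclic ring closure.

The single change between the two structures is the group on C4: the trimethoxysilyl member has a silicon atom bearing three methoxy groups there, and the 3-cyanophenyl member has a benzene ring bearing a cyano group. The left-hand side of each reaction is an open chain of six carbons with three double bonds. The right-hand side of each is a six-membered ring with two double bonds. The two reactions make the same bond changes. C9-C1 forms and closes the ring, a new bond that the left-hand side lacks. C7-C1 drops to a single bond, C8-C4 drops to a single bond, and C9-C6 drops to a single bond. C4-C7 rises to a double bond, and C6-C8 rises to a double bond. The group sits on C4 on both sides, an atom whose bonds change. C4 is neither end of the new bond: C7 stands between C4 and C1, and C8 and C6 stand between C4 and C9. In the 3-cyanophenyl member, the cyano group stands on the benzene ring two ring bonds away from the carbon attached to C4.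

For both members the reaction energy is taken between the reactant and the product, each at its lowest located minimum, right-hand side less left-hand side; lower means further towards the negative; at 1.0 kcal/mol or less apart, two reaction energies are too close to call; the structures of reactants and products were optimised once, in the gas phase, and both media use them; the reaction energies compared are electronic ones, from the single level B3LYP-D3(BJ)/def2-SVP.

Taken in the gas phase, the reaction energy is -17.0 kcal/mol in the trimethoxysilyl member's case and -18.8 kcal/mol in the 3-cyanophenyl member's; the difference comes to 1.8 kcal/mol, and the lower value belongs to the 3-cyanophenyl member.

The reaction energies in a conductor-like polarizable continuum model of acetonitrile are -16.8 kcal/mol (the trimethoxysilyl member) and -18.2 kcal/mol (the 3-cyanophenyl member), so that the 3-cyanophenyl member lies 1.4 kcal/mol lower.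

Subtracting the trimethoxysilyl member's reaction energy from the 3-cyanophenyl member's gives the energy of a formal exchange: the 3-cyanophenyl member's reaction forwards, the trimethoxysilyl member's backwards.

Putting the conductor-like model of acetonitrile in place of the gas phase shifts the trimethoxysilyl member's reaction energy by +0.2 kcal/mol and the 3-cyanophenyl member's by +0.6 kcal/mol; the difference reads -1.8 kcal/mol in the gas phase and -1.4 kcal/mol in the conductor-like model of acetonitrile and so changes by 0.4 kcal/mol.

Within the class (146 counted pairs from 97 reactions), the median sizes are 0.4 kcal/mol for the shift of a reaction energy and 0.2 kcal/mol for the change of a difference; in eight pairs out of ten the change stays at 0.6 kcal/mol or less; of 101 pairs with a lower member in the gas phase, that member is still the lower in the conductor-like model of acetonitrile in 92, the other one in none, and the call is too close in 9; this pair was itself counted for the class.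

If a further pair from the class is to be judged, take the difference as it stands in the gas phase and use that value in the conductor-like model of acetonitrile: eight pairs out of ten stay within 0.6 kcal/mol; in 92 of the 101 ranked pairs the lower member stays the same; one reaction energy alone shifts by 0.4 kcal/mol in the median, at least double the 0.2 kcal/mol of a difference; whether the continuum model is right in itself, these counts do not say.

Held against that rule, this pair's difference changes by 0.4 kcal/mol, within the rule's 0.6 kcal/mol; the ranking is the same both times: the 3-cyanophenyl member lies lower in the gas phase and in the conductor-like model of acetonitrile.

How often such an estimate holds was counted on some computed cases of the class; for further cases it may hold less often.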